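`COc1ccc([C:7]2=[C:5](C)[CH2:1][C:8](=[O:2])[CH2:4]2)cc1>>COc1ccc([C:7]([C:5](C)=[CH2:1])=[CH2:4])cc1.[C-:8]#[O+:2]`

`CCOC(=O)[C:7]1=[C:5](C)[CH2:1][C:8](=[O:2])[CH2:4]1>>CCOC(=O)[C:7]([C:5](C)=[CH2:1])=[CH2:4].[C-:8]#[O+:2]`

One class holds both reactions shown: taken from left to right as drawn, either one is a cheletropic loss of carbon monoxide from a cyclic ketone to a diene.

Both left-hand sides hold one molecule built on the same five-membered carbon ring, which carries a ketone and one ring double bond. In ring order its atoms are C7, C5, C1, C8 and C4: C8 is the carbonyl carbon, bonded to O2, C7 and C5 share the ring double bond, and C5 bears a methyl group. Both right-hand sides hold two molecules: an open-chain diene and carbon monoxide. The bond changes are the same in the two members. C1-C8 and C4-C8 break, and the ring is gone. C8-O2 rises to a triple bond, the bond of carbon monoxide. C1-C5 rises to a double bond, and so does C7-C4, while C5-C7 drops to a single bond. No pair of atoms that is unbonded on the left-hand side is bonded on the right-hand side. The diene has the chain C1, C5, C7, C4, with methylene ends at C1 and C4. The one group that is changed stands on C7: a 4-methoxyphenyl group in the 4-methoxyphenyl member, bonded through a ring carbon, and an ethoxycarbonyl group in the ethoxycarbonyl member, bonded through its carbonyl carbon. On the left-hand side C7 is a ring atom of the double bond; on the right-hand side it is an inner carbon of the diene. On each side, then, the group sits directly on an atom whose bonds change, C5-C7 and C7-C4. Of the two bonds that break, neither involves C7: C4 is next to it, and C1 is two bonds from it through C5.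

Gas phase and electronic energy are common to the four reaction energies; either member's reaction energy is a difference between the separate, relaxed molecules of the two sides: right-hand side less left-hand side; the four numbers rest on the structures optimised at B3LYP-D3(BJ)/def2-SVP; two reaction energies within 1.0 kcal/mol of each other are too close to call; otherwise the more negative one is named as the lower.

The 4-methoxyphenyl member's reaction energy at B3LYP/def2-SVP amounts to 30.1 kcal/mol, the ethoxycarbonyl member's to 33.0 kcal/mol: the 4-methoxyphenyl member is lower in reaction energy by 2.9 kcal/mol.

The 4-methoxyphenyl member has a reaction energy of 33.0 kcal/mol at B3LYP-D3(BJ)/def2-SVP, the ethoxycarbonyl member one of 35.9 kcal/mol, so that the 4-methoxyphenyl member lies 2.9 kcal/mol lower.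

The difference, the ethoxycarbonyl member's reaction energy less the 4-methoxyphenyl member's, is what a formal exchange would cost or give: the ethoxycarbonyl member's reaction forwards together with the 4-methoxyphenyl member's backwards.

The step from B3LYP/def2-SVP to B3LYP-D3(BJ)/def2-SVP changes the reaction energy of the 4-methoxyphenyl member by +2.9 kcal/mol and that of the ethoxycarbonyl member by +2.9 kcal/mol; the difference is +2.9 kcal/mol both times: unchanged to the tenth.

For 320 pairs from 264 reactions of the class, a pair's difference changes by a median of 0.2 kcal/mol, against 3.9 kcal/mol for a reaction energy alone, both as sizes; in eight pairs out of ten the change is 0.4 kcal/mol or less; 192 pairs can be ranked at B3LYP/def2-SVP, and at B3LYP-D3(BJ)/def2-SVP the ranking is unchanged in 178, reversed in none and lost, as too close, in 14; that count includes this pair.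

On a further pair from this class, the difference at B3LYP-D3(BJ)/def2-SVP can be put equal to the one at B3LYP/def2-SVP, a rule that is off by 0.4 kcal/mol or less eight times out of ten; of the 192 ranked pairs the ranking survives in 178; for a single reaction energy the median shift is 3.9 kcal/mol, two times the difference's 0.2 kcal/mol or more; agreement between the two settings is counted; the accuracy of either level is a separate matter.

In this pair the difference is the same to the tenth at both settings, within the rule's 0.4 kcal/mol; and the 4-methoxyphenyl member keeps the lower reaction energy from B3LYP/def2-SVP to B3LYP-D3(BJ)/def2-SVP.

How often such an estimate holds was counted on some computed cases of the class; for further cases it may hold less often.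

With the geometries unchanged, a better level, ωB97M-V/def2-TZVP, gives reaction energies of +27.0 kcal/mol for the 4-methoxyphenyl member and +30.4 kcal/mol for the ethoxycarbonyl member.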